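`C[CH:3]([CH3:5])[S@@+:1](C)[CH-:4]c1ccc(Cl)cc1`

A: On the sulfur S1 of `C[CH:3]([CH3:5])[S@@+:1](C)[CH-:4]c1ccc(Cl)cc1` sit a methyl group, the carbon C3 and the carbon C4, and S1 has the formal positive charge. C4 has the formal negative charge and bears a chlorophenyl ring. C3 bears two methyl groups, and the carbon of one of them, C5, holds H5.

B: And the whole step as drawn?

A: As drawn it is `C[CH:3]([CH3:5])[S@@+:1](C)[CH-:4]c1ccc(Cl)cc1>>C[CH:3]=[CH2:5].C[S:1][CH2:4]c1ccc(Cl)cc1`. H5-C4 forms, H5-C5 breaks, C3-S1 breaks, and C5-C3 rises to a double bond. The products are the alkene `C=CC` and the sulfide `CSCc1ccc(Cl)cc1`. As drawn, from left to right, this step is an alpha',beta elimination of a free sulfonium ylide over five centres, the ylide carbon taking the beta hydrogen, giving an alkene and a sulfide.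

B: Which level gave the structures?

A: The saddle point and the minima on both sides were optimised at B3LYP-D3(BJ)/def2-SVP. Every other level here is a single point on those geometries.

B: Then the open questions are plain. How high is the barrier at that level? How far does the number differ from level to level, and what does the reaction energy read each time?

A: The setting, unless another is named: electronic energy, B3LYP-D3(BJ)/def2-SVP, the gas phase, with a barrier measured from the reactant at its lowest located minimum. The calculation gives a 12.7 kcal/mol barrier in electronic energy above the reactant at its lowest located minimum at B3LYP-D3(BJ)/def2-SVP in the gas phase. Beside it stands a reaction energy that comes to -21.6 kcal/mol in electronic energy between the separate, relaxed molecules of the two sides at B3LYP-D3(BJ)/def2-SVP in the gas phase.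

B: Stay on that basis set with B3LYP/def2-SVP. What comes out?

A: This single point yields a 13.5 kcal/mol barrier in electronic energy above the reactant at its lowest located minimum at B3LYP/def2-SVP//B3LYP-D3(BJ)/def2-SVP in the gas phase. For the two sides it has a reaction energy that comes to -28.4 kcal/mol in electronic energy between the separate, relaxed molecules of the two sides at B3LYP/def2-SVP//B3LYP-D3(BJ)/def2-SVP in the gas phase. Going from B3LYP-D3(BJ)/def2-SVP to B3LYP/def2-SVP//B3LYP-D3(BJ)/def2-SVP, in electronic energy in the gas phase, moves the barrier, counted from the reactant at its lowest located minimum, by 0.8 kcal/mol: the two values count as about the same.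

B: Now let the basis set alone change, with B3LYP-D3(BJ)/def2-TZVP. What does that single point say?

A: Here the computed step has a 16.2 kcal/mol barrier in electronic energy above the reactant at its lowest located minimum at B3LYP-D3(BJ)/def2-TZVP//B3LYP-D3(BJ)/def2-SVP in the gas phase. Alongside comes a reaction energy that comes to -20.9 kcal/mol in electronic energy between the separate, relaxed molecules of the two sides at B3LYP-D3(BJ)/def2-TZVP//B3LYP-D3(BJ)/def2-SVP in the gas phase. Going from B3LYP-D3(BJ)/def2-SVP to B3LYP-D3(BJ)/def2-TZVP//B3LYP-D3(BJ)/def2-SVP, in electronic energy in the gas phase, raises the barrier, counted from the reactant at its lowest located minimum, by 3.5 kcal/mol.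

B: On that basis set, take another functional: M06-2X/def2-TZVP.

A: That single point delivers a 22.1 kcal/mol barrier in electronic energy above the reactant at its lowest located minimum at M06-2X/def2-TZVP//B3LYP-D3(BJ)/def2-SVP in the gas phase. With it stands a reaction energy that comes to -21.1 kcal/mol in electronic energy between the separate, relaxed molecules of the two sides at M06-2X/def2-TZVP//B3LYP-D3(BJ)/def2-SVP in the gas phase. Going from B3LYP-D3(BJ)/def2-SVP to M06-2X/def2-TZVP//B3LYP-D3(BJ)/def2-SVP, in electronic energy in the gas phase, raises the barrier, counted from the reactant at its lowest located minimum, by 9.4 kcal/mol.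

B: And ωB97M-V/def2-TZVP, still on that basis set?

A: There the step shows a 23.5 kcal/mol barrier in electronic energy above the reactant at its lowest located minimum at ωB97M-V/def2-TZVP//B3LYP-D3(BJ)/def2-SVP in the gas phase. Its two sides come with a reaction energy that comes to -21.6 kcal/mol in electronic energy between the separate, relaxed molecules of the two sides at ωB97M-V/def2-TZVP//B3LYP-D3(BJ)/def2-SVP in the gas phase. Going from B3LYP-D3(BJ)/def2-SVP to ωB97M-V/def2-TZVP//B3LYP-D3(BJ)/def2-SVP, in electronic energy in the gas phase, raises the barrier, counted from the reactant at its lowest located minimum, by 10.8 kcal/mol.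

B: One level is left, and it has a basis set of its own: ωB97X-D/6-311+G(d,p). What are its two numbers?

A: This last single point yields an 18.9 kcal/mol barrier in electronic energy above the reactant at its lowest located minimum at ωB97X-D/6-311+G(d,p)//B3LYP-D3(BJ)/def2-SVP in the gas phase. Beside that stands a reaction energy that comes to -26.1 kcal/mol in electronic energy between the separate, relaxed molecules of the two sides at ωB97X-D/6-311+G(d,p)//B3LYP-D3(BJ)/def2-SVP in the gas phase. Going from B3LYP-D3(BJ)/def2-SVP to ωB97X-D/6-311+G(d,p)//B3LYP-D3(BJ)/def2-SVP, in electronic energy in the gas phase, raises the barrier, counted from the reactant at its lowest located minimum, by 6.2 kcal/mol.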